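A forecaster would look first at the triple bond of the alkyne and at the sulfur that carries a hydroxyl group and a benzene ring. The drawing shows the whole change: `C[C:1]#[C:3]C.COc1ccc([S:8][OH:7])cc1>>COc1ccc([S@@:8](/[C:3](C)=[CH:1]/C)=[O:7])cc1`. As drawn, from left to right, this step is a syn addition of a sulfenic acid to an alkyne over five centres, giving the vinyl sulfoxide. Partner A is `C[C:1]#[C:3]C`, which bears C1 and C3, and partner B is `COc1ccc([S:8][OH:7])cc1`, which bears H7, O7 and S8.

Start with what the structures show. Each of C1 and C3 bears one methyl group, and S8 bears a benzene ring with a methoxy group at the para position. The alkyne is symmetric as drawn, so either carbon could take the hydrogen, and the labels simply name C1 as the one that does. C1-H7 forms, C3-S8 forms and O7-H7 breaks, so H7 moves from O7 over to C1 while O7 stays on S8. The triple bond between C1 and C3 ends up as a double bond in the product, where C1 bears the former H7 and a methyl group and C3 bears S8 and a methyl group. The oxygen is drawn doubly bound to sulfur on the product side. The methoxy group and the methyl groups are drawn unchanged on both sides.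

The forecaster pictured one cyclic transition state in which the sulfur and the hydrogen would reach the alkyne in a single move. It reasoned that the new sulfur-oxygen double bond and the loss of the triple bond should release a lot of energy, and that this should pull the transition state toward the reactants. The forecaster argued that cyclic hydrogen transfers of this kind should need heavy bond reorganisation before the saddle point. It expected a central transition state from that balance. The forecaster expected the hydrogen to be on its way, with O7-H7 stretched and C1-H7 still long. It reasoned that bringing two molecules together would lose translational and rotational freedom, and that this loss should add a penalty to the electronic barrier in the free energy.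

Now to the optimised structures, and to the question of how far the hydrogen has travelled. The hydroxyl group begins with O7-H7 at 0.98 Å at the reactant end of the path, and the saddle point has O7-H7 at 1.21 Å at the transition state. The forecast of 1.20 Å for O7-H7 is 0.01 Å shorter than the calculated value and counts as a hit. Turning to the carbon that takes the hydrogen, the finished molecule has C1-H7 at 1.10 Å at the product end of the path, and the saddle point has C1-H7 at 1.39 Å at the transition state. The forecast of 1.50 Å for C1-H7 is 0.11 Å longer than the calculated value. For the sulfur and its carbon, the calculation has C3-S8 at 2.44 Å, and the finished molecule has C3-S8 at 1.84 Å at the product end of the path.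

Lengths are one measure of the change, and bond orders are another. For the numbers that come now, by bond order is meant the Wiberg bond order in the IAO basis, by charge the IAO charge, at B3LYP-D3(BJ)/def2-SVP. The saddle point shows a C1-H7 bond order of 0.40 at the transition state, a C3-S8 bond order of 0.33 and an O7-H7 bond order of 0.47. The alkyne carbons have a C1-C3 bond order of 2.29. Looking at the three bonds as a set, the three forming and breaking bonds have made 41% of their change in bond order on average, and the calculation reports a synchronicity of 0.98 at the transition state. The blind forecast that the transition state would be central holds: this is a central transition state. The path has a single stage.

What happens to the charge on the atoms at the heart of the change? The sulfur has a charge of 0.39 e on S8 at the reactant end of the path and a charge of 0.62 e on S8 at the transition state. The receiving carbon has a charge of -0.08 e on C1 at the reactant end of the path and a charge of -0.18 e on C1 at the transition state.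

Then comes the question of cost. For the energies, barriers are counted from the separated molecules; unless something else is named they are given in free energy (harmonic, 1 atm), in the gas phase, at ωB97M-V/def2-TZVP//B3LYP-D3(BJ)/def2-SVP. Getting each molecule into its shape at the saddle point has a price. Partner A pays an electronic distortion energy of partner A of 19.0 kcal/mol at B3LYP-D3(BJ)/def2-SVP in the gas phase. Partner B pays an electronic distortion energy of partner B of 24.6 kcal/mol at B3LYP-D3(BJ)/def2-SVP in the gas phase. Set against those stands an electronic interaction energy of -34.2 kcal/mol between the two distorted partners at the transition state at B3LYP-D3(BJ)/def2-SVP in the gas phase. The step as a whole has a reaction energy in free energy (harmonic, 1 atm) between the separate, relaxed molecules of the two sides at ωB97M-V/def2-TZVP//B3LYP-D3(BJ)/def2-SVP in the gas phase that comes to -12.2 kcal/mol. The climb starts from a barrier of 9.5 kcal/mol in electronic energy above the separated molecules at B3LYP-D3(BJ)/def2-SVP in the gas phase. The height to judge is a barrier of 26.4 kcal/mol in free energy (harmonic, 1 atm) above the separated molecules at ωB97M-V/def2-TZVP//B3LYP-D3(BJ)/def2-SVP in the gas phase. The blind forecast of 27.0 kcal/mol for the barrier in free energy (harmonic, 1 atm) above the separated molecules at ωB97M-V/def2-TZVP//B3LYP-D3(BJ)/def2-SVP in the gas phase lies 0.6 kcal/mol over the calculated value and counts as a hit.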